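`c1ccc2sc([C:4](CC[C@H]3CN4CCC3CC4)=[O:1])cc2c1.[RuH2:5]<-1<-2(<-[P](C(C)C)(CC[NH:6]2CC[P]1(C(C)C)C(C)C)C(C)C)<-[C-]#[O+]`

How high is the barrier when a ruthenium hydride hands H5 to a ketone? Start with the drawing: `c1ccc2sc([C:4](CC[C@H]3CN4CCC3CC4)=[O:1])cc2c1.[RuH2:5]<-1<-2(<-[P](C(C)C)(CC[NH:6]2CC[P]1(C(C)C)C(C)C)C(C)C)<-[C-]#[O+]>>c1ccc2sc([C@@H:4](CC[C@H]3CN4CCC3CC4)[O-:1])cc2c1.[RuH+:5]<-1<-2(<-[C-]#[O+])<-[NH:6](CC[P]2(C(C)C)C(C)C)CC[P]1(C(C)C)C(C)C`

What happens here is the shift of a hydride from a pincer complex of ruthenium to a carbonyl group, as far as the ion pair. At the start Ru5 carries carbon monoxide and an amine pincer with two diisopropylphosphino arms. Besides H5, the metal carries a second hydride that takes no part in the bond changes, and the pincer nitrogen N6 carries H6. Behind the energies and structures stands a neural network potential named OrbMol v2. The partner is a ketone: C4 carries O1, a fused aromatic ring system containing sulfur, and an alkyl chain that ends in a cage amine. By the drawing, C4-H5 forms while Ru5-H5 breaks. The two molecules form a single complex at the start.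

The forecaster saw the structures, the type of step, the method and a remark on the start, and no number. The forecaster reasoned that the two hydrides on the metal each weakened the other's bond, leaving H5 unusually hydridic, and that the donating phosphine arms and the neutral amine added to the push while the single carbon monoxide withdrew only modestly. It judged C4 a moderate acceptor, its electrophilicity trimmed a little by conjugation with the electron-rich fused sulfur ring. It also reasoned that the alkyl chain added only slight bulk and that the remote cage amine mattered little. It took the hydrogen bond from H6 to O1 as the main stabilisation of the saddle point, one that also pre-organised the outer-sphere approach. It reasoned that separating charge in the gas phase was costly, but that this hydrogen bond and the electrostatic pull of the cationic metal fragment kept the ion pair tight, and it expected a mildly uphill step, counted from an associated minimum. Since the step ran uphill, it expected a somewhat late saddle point, with the weak metal-hydride bond keeping it from being very late. It pictured C4-H5 as still long at that point, well above its final length, and Ru5-H5 as clearly stretched.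

Now the calculation, geometry first, beginning with the bonds that carry the hydride. C4-H5 stands at 1.62 Å in the transition structure; the guess of 1.60 Å for C4-H5 at the transition state turned out 0.02 Å too short. Ru5-H5 is 1.78 Å in the transition state; the guess of 1.84 Å for Ru5-H5 in the transition structure proved 0.06 Å too long. The angle Ru5-H5-C4 measures 143° at the transition state. Next, the contact on the pincer side. O1···H6 is 2.08 Å at the saddle, and at the saddle point the angle N6-H6-O1 comes to 144°. Two further entries for the notebook follow. At the saddle point O1-C4 reads 1.26 Å, and Ru5-N6 is 2.18 Å at the saddle. No bond lengths are given for the start and the end, as too few were checked.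

OrbMol v2 approximates ωB97M-V/def2-TZVPD; a small network taught at that level on similar steps corrected the electronic energies. The step ends at an ion pair, in which O1 is held by H6 on N6, and at the end H5 still bridges to Ru5, although the drawing gives no bond. Back to the opening question. The measure is gas-phase electronic energy, from the starting form. The answer is a climb of 8.5 kcal/mol to the saddle point. A single conformer and arrangement of the partners was followed, and a lower one is not ruled out. The guess for the barrier, 10.0 kcal/mol, came out 1.5 kcal/mol too high. The step ends 4.1 kcal/mol above its start; for end minus start the forecast was 4.0 kcal/mol, 0.1 kcal/mol too low. The ion pair faces an activation barrier of 4.4 kcal/mol for the way back. One caveat for the margin: the electronic energies contain no zero-point energy, while a hydrogen moves in this step. Just this step of the cycle was computed.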